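Look at the two drawings with me. The hydrogen member is `[cH:9]1[cH:5][cH:7][n:6]([CH3:8])[cH:2]1>>[CH:9]1=[CH:5][C@H:7]([CH3:8])[N:6]=[CH:2]1`, and the amino member is `N[c:5]1[cH:9][cH:2][n:6]([CH3:8])[cH:7]1>>N[C:5]1=[CH:9][CH:2]=[N:6][C@@H:7]1[CH3:8]`. In both reactants a methyl group, C8, sits on the ring nitrogen N6. In both products that methyl group sits on the neighbouring ring carbon C7. Between the pictures C8-C7 forms and C8-N6 breaks, and C8, N6 and C7 make up a ring of three atoms at the saddle point.

What is changed? Only the group on C5: a hydrogen in one member, an amino group in the other. Where does C5 sit? It is bonded to C7, the carbon that receives the methyl group, so the change stands next to a reacting atom.

What would one expect from the structures alone? The forecaster reasoned that the amino group would add little in the reactant ring. It reasoned that in the product the lone pair of the amino group could push through the double bonds toward the imine nitrogen. The forecaster thought that the transition state would share in that stabilisation, and that the methyl group would find no hindrance from the amino group. The amino member should therefore have the easier climb.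

Now you need energies, and a convention for them: unless something else is named, an energy here is an electronic energy at ωB97X-D3/def2-TZVP in the gas phase, and a barrier is counted from the reactant as the data set optimised it. The energies at ωB97X-D3/def2-TZVP are those of the data set of Grambow, Pattanaik and Green; the set checked for each saddle point that the motion of the imaginary mode fits the bonds that change and reports no path followed down from any of them; bond orders, charges and any energy named at B3LYP-D3(BJ)/def2-SVP are ours, on the data set's geometries.

How high are the two barriers? On the barrier: the blind forecast that the amino member would have the lower barrier does not hold: the barrier in electronic energy at ωB97X-D3/def2-TZVP in the gas phase (above the reactant as the data set optimised it) for the hydrogen member, 64.6 kcal/mol, and that for the amino member, 64.1 kcal/mol, are about the same. Set side by side, the barrier in electronic energy at ωB97X-D3/def2-TZVP in the gas phase (above the reactant as the data set optimised it) of the amino member and that of the hydrogen member lie 0.5 kcal/mol apart, which counts as about the same.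

Next, the two saddle points themselves. A word on terms: by bond order is meant the Wiberg bond order in the IAO basis, by charge the IAO charge, at B3LYP-D3(BJ)/def2-SVP on the data set's geometries. On the position of the saddle point, the transition state is central in both members. For the two bonds to C8 and for the atoms at their far side, the calculation gives that the two members are about the same in the mean share of their change in bond order that the two forming and breaking bonds have made, the charge on C8, the charge on N6 and the synchronicity, all at the transition state.

What about C7, the atom bonded to C5? There the calculation gives that the charge on C7 at the transition state of the amino member, -0.06 e, is more negative than that at the transition state of the hydrogen member, -0.02 e.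

And where does each step stand on the product side? The calculation gives that the reaction energy in electronic energy at ωB97X-D3/def2-TZVP in the gas phase (between the two sides as the data set optimised them) for the hydrogen member, 10.8 kcal/mol, is higher than that for the amino member, 1.9 kcal/mol.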